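How many paths join `Cl[c:5]1[cH:7][cH:3][cH:1]o1` and `[O:2]=[CH:6]CC(F)F`, and how high is the barrier on each?

Begin with the ring of atoms in which the bonds change. At every transition state here the reacting atoms form a ring of six atoms: four carbons of the chlorinated ring, C5, C7, C3 and C1, plus C6 and O2 of the aldehyde. Read the labels in `Cl[c:5]1o[cH:1][cH:3][cH:7]1` and `FC(F)C[CH:6]=[O:2]`. C5 carries the chlorine, C1 carries a hydrogen, and both are bonded to the ring oxygen. C6 is the carbonyl carbon, and it holds the chain with the two fluorines.

C5 and C1 are the two ends of the four-carbon stretch, and the carbonyl group has to add across them. It can do that in two senses. In the ortho sense, drawn for the endo ortho path as `Cl[c:5]1o[cH:1][cH:3][cH:7]1.FC(F)C[CH:6]=[O:2]>>FC(F)C[C@H:6]1[C@:5]2(Cl)O[C@@H:1]([CH:3]=[CH:7]2)[O:2]1`, C5-C6 forms and C1-O2 forms. In the meta sense, drawn for the endo meta path as `Cl[c:5]1o[cH:1][cH:3][cH:7]1.FC(F)C[CH:6]=[O:2]>>FC(F)C[C@H:6]1[C@@H:1]2O[C@@:5](Cl)([CH:7]=[CH:3]2)[O:2]1`, C1-C6 forms and C5-O2 forms. Each sense goes by two names, endo and exo, with the same new bonds and a different drawn stereochemistry. Compare `FC(F)C[C@@H:6]1[O:2][C@@H:1]2[CH:3]=[CH:7][C@@:5]1(Cl)O2` with `FC(F)C[C@H:6]1[O:2][C@@H:1]2[CH:3]=[CH:7][C@@:5]1(Cl)O2`, and `FC(F)C[C@@H:6]1[O:2][C@:5]2(Cl)[CH:7]=[CH:3][C@H:1]1O2` with `FC(F)C[C@@H:6]1[O:2][C@@:5]2(Cl)[CH:7]=[CH:3][C@@H:1]1O2`. That makes four paths. On each of them C6-O2 drops to a single bond and C3-C7 rises to a double bond.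

Three questions are open. How far have the new bonds come at each transition state? How high is each barrier? Does any one path stand apart from the rest?

One word on terms before the distances: by bond order is meant the Wiberg bond order in the IAO basis, by charge the IAO charge, at B3LYP-D3(BJ)/def2-SVP. Take the endo ortho path, whose optimised structure has 1.87 Å for C5-C6 and 2.02 Å for C1-O2 at the transition state of the endo ortho path. Which of the two new bonds has come further? At the transition state of the endo ortho path, C1-O2 is less advanced than C5-C6. The exo ortho path forms the same pair of bonds and shows 1.93 Å for C5-C6 and 2.00 Å for C1-O2 at the transition state of the exo ortho path. Turning to the meta sense, the endo meta path has 1.82 Å for C1-C6 and 2.05 Å for C5-O2 at the transition state of the endo meta path, and at the transition state of the endo meta path, C1-C6 is further along than C5-O2. The exo meta path has 1.86 Å for C1-C6 and 2.07 Å for C5-O2 at the transition state of the exo meta path, and at the transition state of the exo meta path, C1-C6 is further along than C5-O2. Where on the path do these saddle points stand? The transition state is central in all four paths.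

Now look at the carbon with the chlorine. C5 bonds to C6 on the endo ortho path and to O2 on the endo meta path. The calculation places C5 with a charge of 0.14 e at the transition state of the endo ortho path, and beside it C5 with a charge of 0.28 e at the transition state of the endo meta path.

Now to the heights. For all that comes next, energies are given in electronic energy at ωB97M-V/def2-TZVP//B3LYP-D3(BJ)/def2-SVP in the gas phase and a barrier is counted from the separated molecules, unless something else is named. The endo ortho path has a barrier on the endo ortho path of 22.9 kcal/mol in electronic energy above the separated molecules at ωB97M-V/def2-TZVP//B3LYP-D3(BJ)/def2-SVP in the gas phase. The endo meta path has a barrier on the endo meta path of 23.3 kcal/mol in electronic energy above the separated molecules at ωB97M-V/def2-TZVP//B3LYP-D3(BJ)/def2-SVP in the gas phase. The exo ortho path comes to a barrier on the exo ortho path of 22.7 kcal/mol in electronic energy above the separated molecules at ωB97M-V/def2-TZVP//B3LYP-D3(BJ)/def2-SVP in the gas phase. The exo meta path shows a barrier on the exo meta path of 21.9 kcal/mol in electronic energy above the separated molecules at ωB97M-V/def2-TZVP//B3LYP-D3(BJ)/def2-SVP in the gas phase. Across the four, the calculation has a range of 1.4 kcal/mol between the lowest and the highest value of the barrier in electronic energy above the separated molecules at ωB97M-V/def2-TZVP//B3LYP-D3(BJ)/def2-SVP in the gas phase in the series.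

Next, the two exo paths side by side: the barrier in electronic energy above the separated molecules at ωB97M-V/def2-TZVP//B3LYP-D3(BJ)/def2-SVP in the gas phase of the exo ortho path and that of the exo meta path lie 0.8 kcal/mol apart, which counts as about the same. The exo meta path and the exo ortho path lie too close to name a winner. Within the ortho sense, the barrier in electronic energy above the separated molecules at ωB97M-V/def2-TZVP//B3LYP-D3(BJ)/def2-SVP in the gas phase on the exo ortho path, 22.7 kcal/mol, and that on the endo ortho path, 22.9 kcal/mol, are about the same. Within the meta sense, the barrier in electronic energy above the separated molecules at ωB97M-V/def2-TZVP//B3LYP-D3(BJ)/def2-SVP in the gas phase on the endo meta path, 23.3 kcal/mol, is higher than that on the exo meta path, 21.9 kcal/mol.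

And the products of the four paths? In rising order of the reaction energy in electronic energy between the separate, relaxed molecules of the two sides at ωB97M-V/def2-TZVP//B3LYP-D3(BJ)/def2-SVP in the gas phase: the exo ortho path, -3.5 kcal/mol, and the exo meta path, -3.0 kcal/mol, and the endo ortho path, -2.9 kcal/mol, and the endo meta path, -2.8 kcal/mol, about the same.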